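We start with what the forecaster saw: the structures, the bonds that change, the level and the medium. What it lacked was every computed number. Here is the step on the board: `C/[N:4]=[N+:9](\C)[N-:6]C(=O)C(F)F.Br[C:5]#[CH:1]>>C[N:4]1[N:9](C)[N:6](C(=O)C(F)F)[C:5](Br)=[CH:1]1`. The step drawn here, read from left to right, is a 1,3-dipolar cycloaddition of an azimine to an alkyne. Partner A is `C/[N:4]=[N+:9](\C)[N-:6]C(=O)C(F)F`, which bears N4, N6 and N9, and partner B is `[CH:1]#[C:5]Br`, which bears C1 and C5.

Let us read the drawing slowly. N4 bears a methyl group, and N9 bears the other methyl group and the formal positive charge. N6 bears the difluoroacetyl group and the formal negative charge. On the alkyne, bromine stands on C5 and hydrogen on C1. Two bonds form, N4-C1 and N6-C5, and a ring of five atoms closes: N4, N9, N6, C5 and C1. N4-N9 drops to a single bond, and C1-C5 drops to a double bond.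

Now the forecaster's thinking. The forecaster reasoned that N6 would be the nucleophilic end, softened by its acyl group but still formally anionic. It reasoned that N4 would be the electrophilic end because of its double bond to the cationic N9. The lone pairs of bromine should push electron density toward C1 and leave C5 as the electrophilic carbon. From that pairing the forecaster expected N6-C5 to be clearly the shorter of the two forming bonds at the transition state. For the height of the barrier, the forecaster pictured partner A as a high-energy dipole and expected bromine to activate partner B. The acyl group on N6 should tame that end and push the barrier up somewhat. The forecaster concluded that the transition state would lie early, with both forming bonds still long and the triple bond only slightly bent in a strongly exothermic step.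

We now turn to the calculation. Its saddle point carries a single imaginary frequency of 358i cm-1, and the path has a single stage. The optimised structure has an N4-C1 distance of 2.10 Å at the transition state. The forecast of 2.45 Å for N4-C1 is 0.35 Å longer than the calculated value. At the nitrogen that bears the acyl group, we find an N6-C5 distance of 2.27 Å. The forecast of 2.15 Å for N6-C5 is 0.12 Å shorter than the calculated value and counts as a hit. But the guess that N6-C5 would be clearly the shorter forming bond does not hold: N4-C1 is the shorter. For comparison, the finished ring has an N4-C1 distance of 1.39 Å at the product end of the path and an N6-C5 distance of 1.44 Å.

What does the motion through the saddle point look like? Of the stretching of the two forming bonds in the imaginary mode, N4-C1 makes up 48%, and of the stretching of the two forming bonds in the imaginary mode, N6-C5 makes up 52%.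

Next we look at the frontier orbitals of the two molecules. Partner A has the HOMO of partner A at -6.8 eV at B3LYP-D3(BJ)/def2-SVP and the LUMO of partner A at -2.1 eV at B3LYP-D3(BJ)/def2-SVP. Partner B has the HOMO of partner B at -7.4 eV at B3LYP-D3(BJ)/def2-SVP and the LUMO of partner B at 0.0 eV at B3LYP-D3(BJ)/def2-SVP. The gap from the HOMO of partner B to the LUMO of partner A at B3LYP-D3(BJ)/def2-SVP, 5.3 eV, is smaller than the gap from the HOMO of partner A to the LUMO of partner B at B3LYP-D3(BJ)/def2-SVP, 6.8 eV.

We come to the energies. Unless something else is named, an energy here is an electronic energy at ωB97M-V/def2-TZVP on geometries from B3LYP-D3(BJ)/def2-SVP in the gas phase, and a barrier is counted from the separated molecules. Let us pull the saddle point apart into its two partners. The electronic distortion energy of partner A at B3LYP-D3(BJ)/def2-SVP in the gas phase, 8.7 kcal/mol, is smaller than that of partner B, 10.9 kcal/mol. Against that cost stands an electronic interaction energy of -12.4 kcal/mol between the two distorted partners at the transition state at B3LYP-D3(BJ)/def2-SVP in the gas phase.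

Two figures for the climb go up on the board. We write down a 7.1 kcal/mol barrier in electronic energy above the separated molecules at B3LYP-D3(BJ)/def2-SVP in the gas phase. Beside it we put a 13.2 kcal/mol barrier in electronic energy above the separated molecules at ωB97M-V/def2-TZVP//B3LYP-D3(BJ)/def2-SVP in the gas phase. The blind forecast of 14.0 kcal/mol for the barrier in electronic energy above the separated molecules at ωB97M-V/def2-TZVP//B3LYP-D3(BJ)/def2-SVP in the gas phase lies 0.8 kcal/mol over the calculated value and counts as a hit. Over the whole step, from the separate molecules to the ring, the calculation gives a -63.5 kcal/mol reaction energy in electronic energy between the separate, relaxed molecules of the two sides at ωB97M-V/def2-TZVP//B3LYP-D3(BJ)/def2-SVP in the gas phase.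

One question remains, and it concerns the electrons at the saddle point. The bond orders are of Wiberg's kind, in the IAO basis and the charges are IAO charges, at B3LYP-D3(BJ)/def2-SVP. The new bonds stand at a bond order of 0.35 for N4-C1 at the transition state and a bond order of 0.25 for N6-C5. The bonds already present carry a bond order of 1.35 for N4-N9, a bond order of 2.47 for C1-C5 and a bond order of 1.25 for N9-N6. N4-C1 has covered 30% of the way to its product bond order, and N6-C5 has covered 25% of the way to its product bond order. On average the two forming bonds stand at 27% of their change in bond order, with a synchronicity of 0.90 at the transition state. The blind forecast that the transition state would be early holds: this is an early transition state.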